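`C[CH:3]=[C:6]=O.COC[CH:7]=[O:5]`

One position changes in this series, the group on C7, the carbon of the aldehyde, and five groups are tried there: methoxymethyl, ethyl, isopropyl, trifluoromethyl and tert-butyl. Everything else stays put. The other partner is the same ketene every time, `CC=C=O`, and the five aldehydes are `COCC=O`, `CCC=O`, `CC(C)C=O`, `O=CC(F)(F)F` and `CC(C)(C)C=O`.

Take the methoxymethyl case as the one to draw: `C[CH:3]=[C:6]=O.COC[CH:7]=[O:5]>>COC[C@H:7]1[C@H:3](C)[C:6](=O)[O:5]1`. Two bonds form. C3, the ketene carbon that carries the methyl group, joins C7, and C6, the central ketene carbon, joins O5, the aldehyde oxygen. C3-C7 is one new bond and C6-O5 is the other. C3-C6 drops to a single bond and C7-O5 drops to a single bond. The ketene's own oxygen stays on C6 as a carbonyl. The drawn product is a four-membered lactone ring with three carbons and one oxygen, here `COC[C@@H]1OC(=O)[C@H]1C`.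

The varied group stands directly on C7. That puts it one bond from a reacting atom in every member, and two bonds from O5 and from C3. Sorting by the atom that joins the group to C7 gives three sets. The ethyl and methoxymethyl groups both join through a methylene carbon, and in the methoxymethyl group an ether oxygen sits on that methylene. The isopropyl group joins through a carbon with one hydrogen and two methyl groups. The tert-butyl and trifluoromethyl groups each join through a carbon with no hydrogen, bearing three methyl groups in the one and three fluorines in the other. How high is the climb for each aldehyde, and what changes along with it from group to group?

For the energies, the level is ωB97M-V/def2-TZVP//B3LYP-D3(BJ)/def2-SVP in the gas phase and the energies are given in electronic energy, unless something else is named; a barrier is counted from the separated molecules. Start with the two groups on a methylene carbon: the barrier in electronic energy above the separated molecules at ωB97M-V/def2-TZVP//B3LYP-D3(BJ)/def2-SVP in the gas phase for the methoxymethyl member, 21.9 kcal/mol, is lower than that for the ethyl member, 23.1 kcal/mol. Setting the isopropyl group beside the trifluoromethyl group, the barrier in electronic energy above the separated molecules at ωB97M-V/def2-TZVP//B3LYP-D3(BJ)/def2-SVP in the gas phase for the trifluoromethyl member, 17.9 kcal/mol, is lower than that for the isopropyl member, 22.5 kcal/mol. The tert-butyl aldehyde comes in with a barrier of 22.3 kcal/mol in electronic energy above the separated molecules at ωB97M-V/def2-TZVP//B3LYP-D3(BJ)/def2-SVP in the gas phase for the tert-butyl member. Across the five aldehydes the calculation gives a range of 5.2 kcal/mol between the lowest and the highest value of the barrier in electronic energy above the separated molecules at ωB97M-V/def2-TZVP//B3LYP-D3(BJ)/def2-SVP in the gas phase in the series.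

Now the transition states, one quantity at a time. How far apart are C3 and C7 at the saddle point? In rising order of the length of C3-C7 at the transition state: the trifluoromethyl member, 2.03 Å; the methoxymethyl member, 2.39 Å, and the isopropyl member, 2.40 Å, and the ethyl member, 2.41 Å, and the tert-butyl member, 2.41 Å, about the same. And how much of each new bond is there at that point? The charges are IAO charges and the bond orders are of Wiberg's kind, in the IAO basis, at B3LYP-D3(BJ)/def2-SVP. For the new bond between the ketene and the aldehyde carbon, in rising order of the share of its change in bond order that C3-C7 has made at the transition state: the ethyl member, 30%, and the isopropyl member, 30%, and the methoxymethyl member, 31%, and the tert-butyl member, 31%, about the same; the trifluoromethyl member, 43%. Turning to the other new bond, in rising order of the share of its change in bond order that C6-O5 has made at the transition state: the trifluoromethyl member, 23%; the methoxymethyl member, 46%, and the isopropyl member, 47%, and the ethyl member, 48%, and the tert-butyl member, 50%, about the same.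

Where on the path do the transition states stand? For the methylene pair and the isopropyl group, the transition state of the methoxymethyl member is early, the transition state of the ethyl member is early and the transition state of the isopropyl member is early. For the pair with three methyl groups or three fluorines on the joining carbon, the transition state of the trifluoromethyl member is early, and the transition state of the tert-butyl member is central.

Charge is the next thing to compare, beginning with the two aldehyde atoms. On the carbon, in rising order of the charge on C7 at the transition state: the trifluoromethyl member, 0.17 e; the methoxymethyl member, 0.21 e, and the tert-butyl member, 0.22 e, and the ethyl member, 0.23 e, and the isopropyl member, 0.23 e, about the same. On the oxygen, in rising order of the charge on O5 at the transition state: the trifluoromethyl member, -0.50 e; the methoxymethyl member, -0.37 e, and the ethyl member, -0.36 e, and the isopropyl member, -0.36 e, and the tert-butyl member, -0.35 e, about the same. The two ketene carbons get the same look. At C3, in rising order of the charge on C3 at the transition state: the ethyl member, -0.30 e, and the isopropyl member, -0.30 e, and the methoxymethyl member, -0.30 e, and the tert-butyl member, -0.30 e, about the same; the trifluoromethyl member, -0.26 e. At C6, in rising order of the charge on C6 at the transition state: the ethyl member, 0.44 e, and the isopropyl member, 0.44 e, and the methoxymethyl member, 0.44 e, and the tert-butyl member, 0.44 e, about the same; the trifluoromethyl member, 0.50 e.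

That leaves the energy of the whole step, from the separate ketene and aldehyde to the lactone. Closing the ring comes with a reaction energy for the methoxymethyl member of -37.0 kcal/mol in electronic energy between the separate, relaxed molecules of the two sides at ωB97M-V/def2-TZVP//B3LYP-D3(BJ)/def2-SVP in the gas phase. Beside it stands a reaction energy for the ethyl member of -34.4 kcal/mol in electronic energy between the separate, relaxed molecules of the two sides at ωB97M-V/def2-TZVP//B3LYP-D3(BJ)/def2-SVP in the gas phase. Next comes a reaction energy for the isopropyl member of -35.5 kcal/mol in electronic energy between the separate, relaxed molecules of the two sides at ωB97M-V/def2-TZVP//B3LYP-D3(BJ)/def2-SVP in the gas phase. The fluorine-bearing aldehyde has a reaction energy for the trifluoromethyl member of -41.1 kcal/mol in electronic energy between the separate, relaxed molecules of the two sides at ωB97M-V/def2-TZVP//B3LYP-D3(BJ)/def2-SVP in the gas phase. The series also holds a reaction energy for the tert-butyl member of -35.0 kcal/mol in electronic energy between the separate, relaxed molecules of the two sides at ωB97M-V/def2-TZVP//B3LYP-D3(BJ)/def2-SVP in the gas phase.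

Does the reaction energy go along with the barrier here?

Among the five members, in every pair except isopropyl and tert-butyl, which lie close in both, the lower barrier in electronic energy above the separated molecules at ωB97M-V/def2-TZVP//B3LYP-D3(BJ)/def2-SVP in the gas phase goes with the lower reaction energy between the separate, relaxed molecules of the two sides.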